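What can be read from the structures alone? Here they are: `C1[C@@H](c2c(Oc3cncc(C)c3)cc(NC(=O)NC)nc2)C[C@H:5]([O:4][C:9](=[O:2])C)[CH2:3]1>>O(c1cc(cnc1)C)c1c(cnc(c1)NC(NC)=O)C1C[CH:5]=[CH:3]C1.[C:9]([OH:2])(C)=[O:4]`.

At first sight the forecaster pictured one concerted cyclic arrangement with O2 reaching back for H3. The forecaster thought the envelope shape of the ring could bring the cis hydrogen on C3 nearly eclipsed with the oxygen on C5 at a small cost. How high should such a barrier be? The forecaster reasoned that the secondary centre at C5 and the relief of eclipsing should lower it somewhat against a primary acetate. The forecaster expected a polar transition state with cationic character on C5 and anionic character on the acetate. It reasoned that the gas phase would offer no stabilisation of that charge separation, and it concluded that the barrier should stay high. The remote pyridyl substituent should have very little electronic effect. And where should H3 sit? It should lie roughly equally far from C3 and O2. The forecaster expected a stretched C3-H3 bond and a slightly longer O2-H3 bond, because the proton should not have reached O2 entirely at a secondary, cation-like centre.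

What does the drawing itself settle? The acetate sits on a five-membered ring. Its oxygen O4 is bonded to C5, and C3 is the next ring carbon. The O2-H3 bond forms, and the C5-O4 and C3-H3 bonds break. C3-C5 becomes double, O4-C9 becomes double, and C9-O2 drops to a single bond. This is a loss of acetic acid from an acetate. Everything beyond this has to come from a calculation.

The source of both geometries and energies is OrbMol v2, a neural network potential. The potential approximates ωB97M-V/def2-TZVPD. Every electronic energy carries a correction from a small network taught on similar steps at the potential's target DFT level. Energies are gas-phase electronic energy, measured from the minimum on the reactant side. How high is the climb? The calculation gives a barrier that comes to 45.6 kcal/mol. The blind forecast of 47.0 kcal/mol for the barrier ended up 1.4 kcal/mol too high. What does the step cost overall? Its balance is a 9.1 kcal/mol reaction energy, from start to end of the path, where the products remain together as one complex. One starting conformer lies behind the barrier.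

The Wiberg bond orders were taken from GFN2-xTB. Next, how stretched is the bond at C5? The reactant has a C5-O4 length of 1.45 Å at the path's reactant end, and the saddle point has C5-O4 at 2.04 Å in the transition structure. How far have the bonds around it changed there? The transition state has a C5-O4 bond order of 0.28 and a C3-C5 bond order of 1.38. At the acetate carbon C9 come a C9-O2 bond order of 1.42 and an O4-C9 bond order of 1.49.

That leaves H3. Its two partners at the saddle point show a C3-H3 bond order of 0.47 and an O2-H3 bond order of 0.33. What of the carbon end? The reactant has C3-H3 measuring 1.09 Å at the reactant end of the path, and the saddle point has a C3-H3 length of 1.30 Å in the transition structure. The forecast of 1.28 Å for C3-H3 was 0.02 Å too short. And the oxygen end? The product has O2-H3 of length 0.98 Å at the product end of the path, and the saddle point has an O2-H3 length of 1.34 Å in the transition state. The forecast of 1.33 Å for O2-H3 came out 0.01 Å too short. Electronic energies hold no zero-point energy, while a hydrogen moves in this step.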